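`Fc1ccc([CH2:10]/[CH:5]=[CH:1]\[CH:9]=[CH:3]/[CH:8]=[CH2:7])cc1>>Fc1ccc(/[CH:10]=[CH:5]/[CH:1]=[CH:9]\[CH:3]=[CH:8]/[CH3:7])cc1`

`CC(C)(C)O[CH2:10]/[CH:5]=[CH:1]\[CH:9]=[CH:3]/[CH:8]=[CH2:7]>>CC(C)(C)O/[CH:10]=[CH:5]/[CH:1]=[CH:9]\[CH:3]=[CH:8]/[CH3:7]`

Each of the two reactions drawn here, read from left to right, is a [1,7]-sigmatropic hydrogen shift.

Both reactions run on the same backbone: an open chain of seven carbons, C10, C5, C1, C9, C3, C8 and C7 in that order. The chain has double bonds at C5-C1, C9-C3 and C8-C7, with a methylene end at C7. C10, at the opposite end, is a saturated carbon that carries H10. In both the 4-fluorophenyl member and the tert-butoxy member, the H10-C7 bond forms and the H10-C10 bond breaks in the same step. The chain's bonds change with them: C10-C5, C1-C9 and C3-C8 each rise to a double bond, and C5-C1, C9-C3 and C8-C7 each drop to a single bond.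

The one group that changes sits directly on C10, the atom that loses H10. In the 4-fluorophenyl member, C10 is bonded to a benzene ring, with fluorine on the ring carbon opposite that attachment. In the tert-butoxy member, C10 is bonded to an oxygen that carries a tert-butyl group. Each product ends in a methyl group at C7. At the other end, the 4-fluorophenyl member's product has its ring on the doubly bonded C10, and the tert-butoxy member's product has its oxygen there.

The energies at both levels rest on the geometries optimised at B3LYP-D3(BJ)/def2-SVP; either member's barrier starts from the reactant at its lowest located minimum; gaps of 1.0 kcal/mol or less are left uncalled; electronic energy and the gas phase apply to every barrier here.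

The barriers at M06-2X/def2-TZVP are 23.6 kcal/mol for the 4-fluorophenyl member and 22.4 kcal/mol for the tert-butoxy member; the gap is 1.2 kcal/mol, and the lower barrier is the tert-butoxy member's.

The 4-fluorophenyl member's barrier stands at 25.2 kcal/mol and the tert-butoxy member's at 23.6 kcal/mol at ωB97M-V/def2-TZVP: the tert-butoxy member has the lower barrier, by 1.6 kcal/mol.

The 4-fluorophenyl member's barrier moves by +1.6 kcal/mol from M06-2X/def2-TZVP to ωB97M-V/def2-TZVP, the tert-butoxy member's by +1.2 kcal/mol; the gap, the tert-butoxy member's barrier less the 4-fluorophenyl member's, goes from -1.2 kcal/mol to -1.6 kcal/mol: a move of 0.4 kcal/mol.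

With 165 pairs of 68 reactions of this class counted, a single barrier moves by a median of 1.4 kcal/mol, the gap of a pair by a median of 0.2 kcal/mol, signs left aside; eight of ten gaps stay within 0.4 kcal/mol; where the gap is called at M06-2X/def2-TZVP, in 98 pairs, the order holds at ωB97M-V/def2-TZVP in 88, turns in none and is too close to call in 10; this pair is one of those counted.

When a further pair of the class is taken up, what the gap is at M06-2X/def2-TZVP serves as the estimate at ωB97M-V/def2-TZVP, and eight of ten stay within 0.4 kcal/mol of that; against a gap's 0.2 kcal/mol, a barrier's own median move is 1.4 kcal/mol: twice as much or more; how true either level is lies outside these numbers.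

This pair's own move of the gap, 0.4 kcal/mol, lies within the 0.4 kcal/mol that covers eight cases of ten; the pair's order holds: the tert-butoxy member has the lower barrier at M06-2X/def2-TZVP and at ωB97M-V/def2-TZVP.

How often such an estimate holds was counted on some computed cases of the class; for further cases it may hold less often.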